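Start at the reactant end of the path, with every bond still as drawn: `CC(C)(C)[N:7]=[N+:3]=[N-:2].NC(=O)[CH:6]=[CH2:1]>>CC(C)(C)[N:7]1[N:3]=[N:2][C@H:6](C(N)=O)[CH2:1]1`. As drawn, from left to right, this step is a 1,3-dipolar cycloaddition of an azide to an alkene.

Left-hand molecule: tert-butyl azide, a chain of three nitrogens. N7 is one end of that chain and carries the tert-butyl group, bonded through a carbon that holds three methyl groups. N3 sits in the middle with the formal positive charge. N2 is the bare terminal nitrogen with the formal negative charge. N7-N3 and N3-N2 are both drawn as double bonds.

The other molecule is acrylamide. C1 and C6 are its alkene carbons, joined by a double bond. C6 holds the amide group through the carbonyl carbon, plus one hydrogen. C1 is the methylene end, with two hydrogens and no other substituent. The amide nitrogen and the carbonyl oxygen stand outside the reacting atoms.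

Now the pairing, as the labels give it. N7, the substituted end of the azide, goes onto C1, the methylene end of the alkene. N2, the bare end, goes onto C6, the carbon with the amide group. Two bonds form: N7-C1 and N2-C6. No bond breaks as drawn. The old bonds change in order instead: N7-N3 drops to a single bond, and C1-C6 drops to a single bond. N3-N2 is drawn as a double bond in the azide and in the product alike, and the drawing alone says nothing of it.

On to the product end. N7, N3, N2, C6 and C1 make a five-membered ring, closed by the two new bonds. N7 now has three single bonds: to the tert-butyl carbon, to N3 and to C1. The product carries no formal charges. C1 is a ring methylene between N7 and C6. C6 is a stereocentre, drawn as one configuration, and holds the amide group, one hydrogen, N2 and C1. The tert-butyl group stays on N7 and the amide group stays on C6 along the whole path.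

Between these two ends lies the saddle point. The calculation has the amide's carbonyl group s-cis to the reacting C1-C6 bond there, with the reacting atoms N7, N3, N2, C6 and C1 in a ring of five atoms. How far have N7-C1 and N2-C6 come at that point, and where does this step stand among its like?

Energies are electronic, at B3LYP-D3(BJ)/def2-SVP in the gas phase, counted from the complex of the two partners; how far a bond has come means the share made of its change in Wiberg bond order between the path's two ends. 16.7 kcal/mol is the barrier, -21.0 kcal/mol the reaction energy. The saddle point in numbers: N7-C1 2.05 Å (bond order 0.40) and N2-C6 2.22 Å (bond order 0.32). At the saddle point the two forming bonds have come 37% of their way on the mean; its class, 434 steps computed alike, has a median of 35%, with eight of ten from 26% to 39%: this step lies inside that span. Up to a reaction energy of -21.0 kcal/mol, their median, these steps make up the more downhill half, with saddle points at a median of 34%; the other half at 37%: in this class the bonds have come less far at the saddle points of the more downhill steps; this step is of the more downhill half. The 87 classes computed alike, cut in three by their median reaction energies: in the most downhill third (-107.9 kcal/mol to -31.5 kcal/mol) the classes' saddle points lie at a median of 27%, in the middle third at 39%, in the third at the uphill end (-9.5 kcal/mol to +39.7 kcal/mol) at 51%; this step's class, at -21.0 kcal/mol, is of the middle third; for related steps textbooks know this direction, the more downhill the earlier the saddle point, as the Hammond postulate. A next step of this step's class has 9 points to allow for around the class's median: eight of ten or more of its steps keep within that; less far the more downhill that next step is.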